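I have one step to think through: `c1cc(ccc1)-c1cc2c(ncnc2N[CH:3]CC(=O)N)s1.[CH:4](C#N)=[CH2:9]>>C(C(=O)N)[C@H:3](Nc1ncnc2c1cc(s2)-c1ccccc1)[CH2:9][CH:4]C#N`. One bond has to form, C3-C9. No bond has to break. C9-C4 falls to a single bond.

Now the neighbours. C3 bears a nitrogen, and that nitrogen links it to the fused ring system with the phenyl group. C3 also bears a methylene carbon that carries the amide group. On the acrylonitrile, C9 is the methylene end of the alkene and C4 bears the cyano group. In the product the radical centre sits on C4, next to the cyano group.

The change drawn is an attack of a carbon radical on an alkene that bears an acceptor group.

Two questions come to mind. How close do C3 and C9 come at the transition state? How much has C9-C4 stretched there? I need a yardstick. For the alkene I take C9-C4 measuring 1.33 Å at the reactant end of the path. Now the geometry I asked about. The computation shows C3-C9 measuring 2.29 Å at the transition state, next to C9-C4 measuring 1.36 Å at the saddle. My yardsticks on the other side are C3-C9 measuring 1.55 Å at the path's product end and C9-C4 measuring 1.49 Å at the end of the path.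

Now I want the height. For the energetics, counting starts at the complex of the two partners, in gas-phase free energy (low modes after Grimme, 298 K, 1 atm).

Both energies and geometries rest on OrbMol v2 (a neural network potential).

How high is the barrier? The calculation finds a 6.4 kcal/mol barrier. Where does the step finish? It comes out with a -18.4 kcal/mol reaction energy from the first minimum to the last. A single arrangement and conformer of the partners was followed, and a lower one may exist. The potential was trained to match ωB97M-V in def2-TZVPD.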